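On seeing `C=C/[CH:2]=[N+:8](/C)[CH2-:3].Br[C:6]#[CH:4]>>C=C[C@H:2]1[N:8](C)[CH2:3][C:6](Br)=[CH:4]1`, the forecaster thought of a dipole with a high-lying filled orbital meeting a halogen-bearing alkyne. As drawn, from left to right, this step is a 1,3-dipolar cycloaddition of an azomethine ylide to an alkyne. In the drawing, partner A is `C=C/[CH:2]=[N+:8](\[CH2-:3])C`, which bears C2, C3 and N8, and partner B is `[CH:4]#[C:6]Br`, which bears C4 and C6. C2 bears the vinyl group, N8 bears a methyl group and the formal positive charge, and C3 is a methylene end with the formal negative charge. In partner B, C6 bears the bromine and C4 bears a hydrogen. Two bonds form, C2-C4 and C3-C6, and the atoms C2, N8, C3, C6 and C4 close a five-membered ring. C4-C6 is drawn triple in partner B and double in the product, and C2-N8 is drawn double in partner A and single in the product.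

The forecaster reasoned that such a dipole should be very reactive. It thought that the bromine should make the alkyne a reasonably electrophilic partner. It concluded that partner A should act as the donor and partner B as the acceptor, and that the barrier should be low. The forecaster argued that turning two pi bonds into two sigma bonds should release much energy, and that this release should make the transition state early. The two ends of partner A were expected to differ. The forecaster reasoned that the unsubstituted methylene end at C3 should carry most of the charge and be the more nucleophilic end. It expected the vinyl group on C2 to delocalize that end's share of the charge. It judged the bromine-bearing C6 to be the more electrophilic alkyne carbon. The forecaster concluded that C3-C6 should be the shorter of the two forming bonds at the transition state, and that C2-C4 should be appreciably longer. Both bonds were expected to stay far from their final lengths.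

The computed path takes up these structural questions one at a time. Along the path the bonds change in one stage. The optimised saddle point, a ring of five reacting atoms, has C2-C4 measuring 2.72 Å at the transition state. The forecast of 2.50 Å for C2-C4 is 0.22 Å shorter than the calculated value. The second forming bond appears in the same structure with C3-C6 measuring 2.45 Å. The forecast of 2.25 Å for C3-C6 is 0.20 Å shorter than the calculated value. The finished ring has C2-C4 measuring 1.51 Å at the product end of the path and C3-C6 measuring 1.50 Å.

For the bonding at the saddle point, by bond order is meant the Wiberg bond order in the IAO basis, by charge the IAO charge, at B3LYP-D3(BJ)/def2-SVP. The two new bonds show a C2-C4 bond order of 0.13 at the transition state and a C3-C6 bond order of 0.20. The bonds already present in the partners show a C2-N8 bond order of 1.30, a C4-C6 bond order of 2.66 and an N8-C3 bond order of 1.36. Expressed as progress along the path, C2-C4 has made 12% of its change in bond order, and C3-C6 has made 19% of its change in bond order. The two forming bonds have made 16% of their change in bond order on average. A further measure of the same structure is a synchronicity of 0.80 at the transition state. The blind forecast that the transition state would be early holds: this is an early transition state.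

The energetics remain. For these, unless something else is named, barriers are counted from the complex of the two partners and given in electronic energy, in the gas phase, at ωB97M-V/def2-TZVP//B3LYP-D3(BJ)/def2-SVP. The frontier orbitals of the two partners offer two pairings, and the gap from the HOMO of partner B to the LUMO of partner A at B3LYP-D3(BJ)/def2-SVP, 6.5 eV, is larger than the gap from the HOMO of partner A to the LUMO of partner B at B3LYP-D3(BJ)/def2-SVP, 4.2 eV. Between the partners, partner A has given up 0.16 e of charge at the transition state, and partner B has taken up 0.16 e of charge at the transition state. Across the whole step, the calculation gives a -84.8 kcal/mol reaction energy in electronic energy between the minima at the two ends of the path at ωB97M-V/def2-TZVP//B3LYP-D3(BJ)/def2-SVP in the gas phase. The height of the saddle point comes last. Keeping the structures of the saddle point and of the minima on both sides as B3LYP-D3(BJ)/def2-SVP gave them, the barrier in electronic energy above the complex of the two partners in the gas phase is 3.4 kcal/mol at B3LYP-D3(BJ)/def2-SVP, 2.5 kcal/mol at B3LYP-D3(BJ)/6-31G(d), 5.1 kcal/mol at ωB97X-D/def2-SVP, 6.1 kcal/mol at ωB97X-D/def2-TZVP and 4.5 kcal/mol at ωB97M-V/def2-TZVP. The blind forecast of 10.0 kcal/mol for the barrier in electronic energy above the complex of the two partners at ωB97M-V/def2-TZVP//B3LYP-D3(BJ)/def2-SVP in the gas phase lies 5.5 kcal/mol over the calculated value.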